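`CO[C:3](C)=[C:6]=O.C1COC(C[CH:8]=[O:7])O1>>CO[C@@:3]1(C)[C:6](=O)[O:7][C@H:8]1CC1OCCO1`

`CO[C:3](C)=[C:6]=O.COCC[CH:8]=[O:7]>>COCC[C@H:8]1[C@@:3](C)(OC)[C:6](=O)[O:7]1`

As drawn, from left to right, either reaction is a [2+2] cycloaddition of a ketene with a carbonyl compound to a beta-lactone.

The single change between the two structures lies in the aldehyde: the 1,3-dioxolan-2-yl member carries a 1,3-dioxolan-2-yl group where the methoxymethyl member carries a methoxymethyl group. In each member the changed group stands on a methylene carbon bonded to the aldehyde carbon C8. That one methylene carbon separates the group from C8; the group sits neither on a reacting atom nor next to one. The 1,3-dioxolan-2-yl group is a five-membered ring of three carbons and two oxygens, attached through the carbon between the two oxygens. The methoxymethyl group is an open chain, a methylene carbon bearing a methoxy group. The other partner is the same ketene in both members: C3 bears a methoxy group and a methyl group and is double-bonded to C6, which is double-bonded to its oxygen. In the aldehyde, C8 carries one hydrogen and is double-bonded to O7. Two bonds form, C3-C8 and C6-O7. C3-C6 drops to a single bond, and C8-O7 drops to a single bond. Each product has a four-membered ring of three carbons and one oxygen. In that ring, C6 is the carbonyl carbon, C3 carries the methoxy and methyl groups, and C8 carries the hydrogen and the side chain with the changed group.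

A barrier means, for both members, the height above the separated molecules; the numbers compared are barriers at B3LYP-D3(BJ)/def2-SVP in the gas phase; no structure is optimised anew for the other kind of energy: geometries and harmonic frequencies are those of B3LYP-D3(BJ)/def2-SVP; at 1.0 kcal/mol or less a gap counts as too close to call; a zero-point-corrected energy holds the electronic energy and the zero-point energy of the harmonic vibrations.

The barriers in electronic energy are 13.1 kcal/mol for the 1,3-dioxolan-2-yl member and 14.4 kcal/mol for the methoxymethyl member; the gap is 1.3 kcal/mol, and the lower barrier is the 1,3-dioxolan-2-yl member's.

In the zero-point-corrected energy, the 1,3-dioxolan-2-yl member has a barrier of 14.1 kcal/mol and the methoxymethyl member one of 15.7 kcal/mol, a gap of 1.6 kcal/mol with the 1,3-dioxolan-2-yl member as the lower.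

Going from electronic energy to the zero-point-corrected energy, the barrier of the 1,3-dioxolan-2-yl member moves by +1.0 kcal/mol, that of the methoxymethyl member by +1.3 kcal/mol; taken as the methoxymethyl member's barrier less the 1,3-dioxolan-2-yl member's, the gap is +1.3 kcal/mol in electronic energy and +1.6 kcal/mol in the zero-point-corrected energy, a move of 0.3 kcal/mol.

With 461 pairs of 357 reactions of this class counted, the median size of a barrier's move is 1.6 kcal/mol, that of a gap's move 0.1 kcal/mol; 0.3 kcal/mol or less holds for eight of ten gaps; counted over the 338 pairs whose gap is called in electronic energy: the same order in the zero-point-corrected energy in 333, the other order in none, too close to call in 5; this pair is one of those counted.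

As for a further pair of this class, the gap in electronic energy stands for the gap in the zero-point-corrected energy, give or take 0.3 kcal/mol in eight cases of ten; the barriers themselves move at least twice as far: 1.6 kcal/mol in the median against 0.1 kcal/mol; how true the harmonic treatment is lies outside these numbers.

Worked on this pair: a move of 0.3 kcal/mol, within the 0.3 kcal/mol that eight of ten keep; the pair's order holds: the 1,3-dioxolan-2-yl member has the lower barrier in electronic energy and in the zero-point-corrected energy.

How often such an estimate holds was counted on some computed cases of the class; for further cases it may hold less often.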